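`C=CC[N+:7](=[CH2:1])[O-:4].COC[C:3]#[CH:8]`

Two bonds have to be made: C1-C8 forms and O4-C3 forms. They join `C=CC[N+:7](=[CH2:1])[O-:4]` to `COC[C:3]#[CH:8]` and give `C=CC[N:7]1[CH2:1][CH:8]=[C:3](COC)[O:4]1`. Within the drawn structures C1-N7 drops to a single bond, and C8-C3 drops to a double bond. The reacting atoms C1, N7, O4, C3 and C8 form a ring of five atoms at the transition state. There is one saddle point. How high does it lie, and above what?

A convention comes before any number: energies are given in electronic energy at ωB97M-V/def2-TZVP//B3LYP-D3(BJ)/def2-SVP in the gas phase, unless something else is named, and a barrier is counted from the separated molecules.

What is the bare climb? For this saddle point the calculation finds a 10.8 kcal/mol barrier in electronic energy above the separated molecules at ωB97M-V/def2-TZVP//B3LYP-D3(BJ)/def2-SVP in the gas phase.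

What does the zero-point energy do to it? With that term included, the result is an 11.9 kcal/mol barrier in electronic energy with zero-point energy above the separated molecules at ωB97M-V/def2-TZVP//B3LYP-D3(BJ)/def2-SVP in the gas phase.

And the enthalpy? At the level of the geometry, going from electronic energy to enthalpy at B3LYP-D3(BJ)/def2-SVP in the gas phase moves the barrier, counted from the separated molecules, by 0.6 kcal/mol, which counts as about the same.

The free energy of activation is the difference in free energy between the transition state and the chosen starting point, and it is the quantity that enters a rate expression. The harmonic treatment yields a 24.2 kcal/mol barrier in free energy (harmonic, 1 atm) above the separated molecules at ωB97M-V/def2-TZVP//B3LYP-D3(BJ)/def2-SVP in the gas phase. On the geometry level itself, going from electronic energy to free energy (harmonic, 1 atm) at B3LYP-D3(BJ)/def2-SVP in the gas phase raises the barrier, counted from the separated molecules, by 13.4 kcal/mol.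

What happens when the low modes are handled after Grimme? The same saddle point then has a 25.0 kcal/mol barrier in free energy (low modes after Grimme, 1 atm) above the separated molecules at ωB97M-V/def2-TZVP//B3LYP-D3(BJ)/def2-SVP in the gas phase.

Which standard state is meant? Changing it while keeping the harmonic treatment leads to a 22.3 kcal/mol barrier in free energy (harmonic, 1 M) above the separated molecules at ωB97M-V/def2-TZVP//B3LYP-D3(BJ)/def2-SVP in the gas phase. With the low modes after Grimme the computed value is a 23.1 kcal/mol barrier in free energy (low modes after Grimme, 1 M) above the separated molecules at ωB97M-V/def2-TZVP//B3LYP-D3(BJ)/def2-SVP in the gas phase.

All these counts start from two molecules that do not touch. From where else can the count begin? The two partners form a complex on the way to the saddle point, and this complex is a starting point of its own. Seen from there, the climb is a 15.9 kcal/mol barrier in electronic energy above the complex of the two partners at ωB97M-V/def2-TZVP//B3LYP-D3(BJ)/def2-SVP in the gas phase. In free energy the complex as zero gives a 19.5 kcal/mol barrier in free energy (harmonic, 1 M) above the complex of the two partners at ωB97M-V/def2-TZVP//B3LYP-D3(BJ)/def2-SVP in the gas phase.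

How far apart do the two zeros lie at the level of the geometry? There, counted from the complex of the two partners the barrier in electronic energy at B3LYP-D3(BJ)/def2-SVP in the gas phase is 6.6 kcal/mol higher than counted from the separated molecules. The depth of the complex is no sharp number here: in a double-zeta basis close partners borrow each other's basis functions, and that lowers both the complex and the transition state by a few kcal/mol against the separated molecules.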